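Frontier orbital energies to start with, for this step: `[CH:3]#[N+:9][CH2-:5].C/[N:4]=[CH:8]/CC(F)(F)F>>C[N:4]1[CH2:5][N:9]=[CH:3][C@@H:8]1CC(F)(F)F`. Partner A is `[CH:3]#[N+:9][CH2-:5]`, which bears C3, C5 and N9, and partner B is `C/[N:4]=[CH:8]/CC(F)(F)F`, which bears N4 and C8. The step drawn here, read from left to right, is a 1,3-dipolar cycloaddition of a nitrile ylide to an imine. Partner A has the HOMO of partner A at -5.8 eV at B3LYP-D3(BJ)/def2-SVP and the LUMO of partner A at -0.5 eV at B3LYP-D3(BJ)/def2-SVP. Partner B has the HOMO of partner B at -7.2 eV at B3LYP-D3(BJ)/def2-SVP and the LUMO of partner B at -0.6 eV at B3LYP-D3(BJ)/def2-SVP. Which occupied orbital sits closer to the other partner's empty one? The gap from the HOMO of partner A to the LUMO of partner B at B3LYP-D3(BJ)/def2-SVP, 5.2 eV, is smaller than the gap from the HOMO of partner B to the LUMO of partner A at B3LYP-D3(BJ)/def2-SVP, 6.8 eV.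

Now back to the drawing. In partner A, C3 carries one hydrogen and is triple-bonded to N9, which has the formal positive charge. C5 is the methylene end, bonded to N9, and has the formal negative charge. In partner B, N4 carries a methyl group and is double-bonded to C8, and C8 carries a methylene that bears the trifluoromethyl group. Two bonds form, C3-C8 and C5-N4. C8-N4 drops to a single bond, and C3-N9 drops from a triple to a double bond. The product has a five-membered ring. Going round it from N4, the atoms are C5, N9, C3 and C8.

Questions to keep open: how long are the new bonds at the saddle point, how far has each come, which way does charge go, what does bending each partner cost, and how high is the climb?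

Geometry comes next. The optimised structure has 2.32 Å for C3-C8 and 2.32 Å for C5-N4 at the transition state. For scale, the ring has C3-C8 at 1.52 Å at the product end of the path and C5-N4 at 1.46 Å.

Then the bond orders. The charges are IAO charges and the bond orders are of Wiberg's kind, in the IAO basis, at B3LYP-D3(BJ)/def2-SVP. The new bonds have a bond order of 0.29 for C3-C8 at the transition state and a bond order of 0.25 for C5-N4. On the old side of the ledger there is a bond order of 1.65 for C8-N4 and a bond order of 1.50 for N9-C5. How far along is that? C3-C8 stands at 29% of its change in bond order, and C5-N4 stands at 25% of its change in bond order. Comparing the two, at the transition state, C3-C8 and C5-N4 are about equally far along, with a synchronicity of 0.92 at the transition state. Along the path the bonds change in one stage, and the saddle point is early.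

Which way does charge go between the partners? Partner A has given up 0.13 e of charge at the transition state, and partner B has taken up 0.13 e of charge at the transition state.

Energies last. Unless something else is named, an energy here is an electronic energy at ωB97M-V/def2-TZVP on geometries from B3LYP-D3(BJ)/def2-SVP in the gas phase, and a barrier is counted from the complex of the two partners. What does it cost to bend each partner into shape? In the calculation, the electronic distortion energy of partner A at B3LYP-D3(BJ)/def2-SVP in the gas phase, 12.6 kcal/mol, is larger than that of partner B, 7.4 kcal/mol. Against that cost stands an electronic interaction energy of -16.6 kcal/mol between the two distorted partners at the transition state at B3LYP-D3(BJ)/def2-SVP in the gas phase.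

How high is the climb from the complex? The computed answer is a barrier of 11.5 kcal/mol in electronic energy above the complex of the two partners at ωB97M-V/def2-TZVP//B3LYP-D3(BJ)/def2-SVP in the gas phase. And where does the step end? The path closes with a reaction energy in electronic energy between the minima at the two ends of the path at ωB97M-V/def2-TZVP//B3LYP-D3(BJ)/def2-SVP in the gas phase that comes to -60.8 kcal/mol.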